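`C/[CH:1]=[CH:3]/[CH2:6][B-:7](F)(F)[N+:4](C1OCCO1)=[CH2:8]>>C[C@H:1]([CH2:8][N:4](C1OCCO1)[B:7](F)F)[CH:3]=[CH2:6]`

`CC(C)[N+:4](=[CH2:8])[B-:7](F)(F)[CH2:6]/[CH:3]=[CH:1]/C>>CC(C)[N:4]([CH2:8][C@H:1](C)[CH:3]=[CH2:6])[B:7](F)F`

The pair shown is made of two reactions of a single class: each time, from left to right as drawn, a transfer of the allyl group from boron to the imine carbon within the adduct of an allylborane with an imine, over a ring of six, giving an aminoborane.

Both the 1,3-dioxolan-2-yl member and the isopropyl member start from the same working parts. Boron B7 carries two fluorines and is bonded to nitrogen N4 and to the methylene carbon C6 of a four-carbon chain. That chain has its double bond between C3 and C1, and C1 bears a methyl group. N4 is double-bonded to the methylene carbon C8, and the left-hand side carries a formal plus on N4 and a formal minus on B7.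

The right-hand side of each reaction has a new bond, C1-C8, and C6-B7 is gone. C1-C3 drops to a single bond, C3-C6 rises to a double bond, and N4-C8 drops to a single bond. The chain now ends in a vinyl group, both formal charges are gone, and B7 has three bonds.

One group is changed. In the 1,3-dioxolan-2-yl member, N4 carries a five-membered ring through the ring carbon that lies between its two oxygens. In the isopropyl member, N4 carries a carbon with two methyl groups. On both sides of both reactions this group sits directly on N4, an atom whose bonds change.

The same structures, optimised at B3LYP-D3(BJ)/def2-SVP, are used for both kinds of energy, and the harmonic frequencies come from that level; a reaction energy is, for both members, the difference between the reactant and the product, each at its lowest located minimum, left-hand side subtracted from right-hand side; a difference of 1.0 kcal/mol or less is too close to call; above that, the lower reaction energy is the more negative or less positive one; the four reaction energies are computed at B3LYP-D3(BJ)/def2-SVP for the gas phase; each free energy is that of ideal gases at 1 atm and 298.15 K.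

The reaction energies in electronic energy are -27.5 kcal/mol (the 1,3-dioxolan-2-yl member) and -22.3 kcal/mol (the isopropyl member); the 1,3-dioxolan-2-yl member's reaction energy is the lower of the two, by 5.2 kcal/mol.

In free energy the 1,3-dioxolan-2-yl member shows a reaction energy of -25.1 kcal/mol, the isopropyl member one of -20.4 kcal/mol; the 1,3-dioxolan-2-yl member's reaction energy is the lower of the two, by 4.7 kcal/mol.

Run the isopropyl member's reaction forwards and the 1,3-dioxolan-2-yl member's backwards, on paper: the energy of that exchange is the isopropyl member's reaction energy less the 1,3-dioxolan-2-yl member's.

On going from electronic energy to free energy the reaction energy of the 1,3-dioxolan-2-yl member shifts by +2.4 kcal/mol, the one of the isopropyl member by +1.9 kcal/mol; the difference was +5.2 kcal/mol and becomes +4.7 kcal/mol: a change of 0.5 kcal/mol.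

For this class the count runs over 182 pairs, which draw on 134 reactions: a pair's difference changes by a median of 0.5 kcal/mol, against 1.7 kcal/mol for a reaction energy alone, both as sizes; in eight pairs out of ten the change is 0.9 kcal/mol or less; of 102 pairs with a lower member in electronic energy, that member is still the lower in free energy in 87, the other one in none, and the call is too close in 15; this pair was itself counted for the class.

For a pair of the class that was not counted, take the difference in free energy to be its value in electronic energy: within 0.9 kcal/mol of that value eight times out of ten; in 87 of the 102 ranked pairs the lower member stays the same; single reaction energies are shifted at least twice as much, 1.7 kcal/mol against 0.5 kcal/mol in the median; what is measured is the change of the kind of energy, not the error of the harmonic treatment.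

Held against that rule, this pair's difference changes by 0.5 kcal/mol, within the rule's 0.9 kcal/mol; the 1,3-dioxolan-2-yl member stays the lower member, in electronic energy and in free energy.

How often such an estimate holds was counted on some computed cases of the class; for further cases it may hold less often.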